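`Fc1ccc([NH2+:1][BH3-:4])cc1.C1CC1[CH:8]=[O:5]>>Fc1ccc([NH:1][BH2:4])cc1.C1CC1[CH2:8][OH:5]`

`COC(=O)C[NH2+:1][BH3-:4].C1CC1[CH:8]=[O:5]>>COC(=O)C[NH:1][BH2:4].C1CC1[CH2:8][OH:5]`

The two reactions drawn here belong to one class: read from left to right, each is a transfer of two hydrogens from an amine borane to a carbonyl group.

The 4-fluorophenyl member and the (methoxycarbonyl)methyl member share the same aldehyde, cyclopropanecarbaldehyde, and the same reacting atoms. The aldehyde holds a three-membered carbon ring. One ring carbon bears the carbonyl carbon C8, which is doubly bonded to O5. In each amine borane, N1 bears H1 and a second hydrogen and is bonded to B4, which bears H4 and two other hydrogens. As drawn, N1 carries a formal positive charge and B4 a formal negative charge. In both members the bonds H1-O5 and H4-C8 form, and the bonds H1-N1 and B4-H4 break; C8-O5 drops to a single bond. The one changed group stands directly on N1, an atom that gives up a bond. In the 4-fluorophenyl member it is a benzene ring with fluorine para to N1. In the (methoxycarbonyl)methyl member a methylene carbon joins N1 to a methyl ester group. One product of each member is cyclopropylmethanol, with the former H4 on C8 and the former H1 on O5. The other is an aminoborane: N1 keeps its group and one hydrogen, B4 keeps two hydrogens, and neither atom carries a formal charge.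

A barrier means, for both members, the height above the separated molecules; at 1.0 kcal/mol or less a gap counts as too close to call; the numbers compared are electronic energies in the gas phase; one set of geometries, from B3LYP-D3(BJ)/def2-SVP, serves both levels. At M06-2X/def2-TZVP the calculation gives 5.3 kcal/mol for the 4-fluorophenyl member and 7.4 kcal/mol for the (methoxycarbonyl)methyl member, a gap of 2.1 kcal/mol with the 4-fluorophenyl member as the lower. At ωB97M-V/def2-TZVP the barrier is 6.7 kcal/mol for the 4-fluorophenyl member and 8.9 kcal/mol for the (methoxycarbonyl)methyl member: the two lie 2.2 kcal/mol apart, and the 4-fluorophenyl member has the lower barrier. Going from M06-2X/def2-TZVP to ωB97M-V/def2-TZVP, the barrier of the 4-fluorophenyl member moves by +1.4 kcal/mol, that of the (methoxycarbonyl)methyl member by +1.5 kcal/mol; the (methoxycarbonyl)methyl member's barrier less the 4-fluorophenyl member's makes a gap of +2.1 kcal/mol before the change and of +2.2 kcal/mol after, a move of 0.1 kcal/mol. Over 102 counted pairs, made of 106 reactions of this class, the same change of level moves a barrier by 1.8 kcal/mol in the median and a pair's gap by 0.1 kcal/mol, sizes without sign; eight of ten gaps move by 0.3 kcal/mol or less; 51 of the pairs have a gap that is called at M06-2X/def2-TZVP: at ωB97M-V/def2-TZVP the order is kept in 50 of these, turned round in none and too close to call in 1; the class's count takes in this pair too. Should a further pair of this class come up, carry the gap over from M06-2X/def2-TZVP to ωB97M-V/def2-TZVP unchanged and allow 0.3 kcal/mol, which covers eight cases of ten; the barriers themselves move at least twice as far: 1.8 kcal/mol in the median against 0.1 kcal/mol; how true either level is lies outside these numbers. For this pair the gap's move is 0.1 kcal/mol: within the 0.3 kcal/mol that covers eight cases of ten; the order of the two holds, with the 4-fluorophenyl member the lower at M06-2X/def2-TZVP as at ωB97M-V/def2-TZVP.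

How often such an estimate holds was counted on some computed cases of the class; for further cases it may hold less often.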